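In `[CH:3]#[N+:2][O-:6].O=C1C=CC(=O)[CH:1]=[C:9]1Cl>>O=C1C=CC(=O)[C@@H:1]2[O:6][N:2]=[CH:3][C@:9]12Cl`, two bonds form, C3-C9 and O6-C1, and no bond as drawn breaks. Both new bonds end on the carbons of the ring double bond, C9 and C1, and a ring of five atoms closes across them: C3, N2, O6, C1 and C9. C9-C1 drops to a single bond. C3-N2, drawn as a triple bond in `C#[N+][O-]`, stands as a double bond in `O=C1C=CC(=O)[C@@:9]2(Cl)[CH:3]=[N:2][O:6][C@@H:1]12`. Each of C1 and C9 is bonded to a ring carbonyl carbon of the six-membered ring. The second reaction, `[CH:3]#[N+:2][O-:6].COC(=O)[C:9]1=[CH:1]C(=O)C=CC1=O>>COC(=O)[C@:9]12C(=O)C=CC(=O)[C@H:1]1[O:6][N:2]=[CH:3]2`, has the same three-atom partner and forms the same two bonds, and it differs in one group: the chlorine atom on C9 of the chloro member is replaced by the ester group of the methoxycarbonyl member. C9 gains a bond in the reaction, and the change therefore sits directly on a reacting atom, at one end of C3-C9. C1, the other carbon of the double bond, carries a hydrogen in both members.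

How high is the barrier in each case, and what happens to it when the group on C9 is exchanged? Which forming bond responds at the transition state, the one at C9 or the one at C1? How evenly do the two bonds form, and where does each reaction end?

Energies enter here, and unless the sentence names something else, read every energy as electronic energy at ωB97M-V/def2-TZVP on geometries from B3LYP-D3(BJ)/def2-SVP in the gas phase and every barrier as measured from the separated molecules. Setting the two reactions side by side, from the chloro member to the methoxycarbonyl member the barrier in electronic energy above the separated molecules at ωB97M-V/def2-TZVP//B3LYP-D3(BJ)/def2-SVP in the gas phase goes down by 4.3 kcal/mol, from 14.5 kcal/mol to 10.2 kcal/mol.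

In each transition state the reacting atoms form a ring of five atoms. The optimised structure of the methoxycarbonyl member is s-cis: the non-reacting exocyclic carbonyl group on C9 has its oxygen on the same side of its bond to C9 as the double bond C9-C1. The exchanged group stands on C9. The bond to look at next is C3-C9. C3-C9 at the transition state of the chloro member, 2.09 Å, is shorter than that bond at the transition state of the methoxycarbonyl member, 2.15 Å. Then comes O6-C1, at the carbon that bears a hydrogen in both members. Bond orders enter at this point, and bond orders are Wiberg bond orders in the IAO basis, at B3LYP-D3(BJ)/def2-SVP. Across the pair, the two members are about the same in the O6-C1 distance and the mean share of their change in bond order that the two forming bonds have made, all at the transition state. How evenly do the two forming bonds change? The synchronicity at the transition state of the chloro member, 0.85, is smaller than that at the transition state of the methoxycarbonyl member, 0.92. As for the place of the saddle point on the path, the transition state is early in both members.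

Each path ends at the closed five-membered ring. For these end points, the reaction energy in electronic energy between the separate, relaxed molecules of the two sides at ωB97M-V/def2-TZVP//B3LYP-D3(BJ)/def2-SVP in the gas phase for the chloro member, -36.6 kcal/mol, is higher than that for the methoxycarbonyl member, -42.2 kcal/mol. A second pair of barriers closes the comparison: the barrier in electronic energy above the separated molecules at B3LYP-D3(BJ)/def2-SVP in the gas phase for the methoxycarbonyl member, 5.8 kcal/mol, is lower than that for the chloro member, 10.3 kcal/mol.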